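Let us put the step on the board and read it slowly: `CC1(C)CC(=O)[N-:4][N+:6]1=[CH2:1].C/[CH:9]=[N:5]/C>>CC1(C)CC(=O)[N:4]2[N:6]1[CH2:1][N:5](C)[C@@H:9]2C`. On the left-hand ring, N4 carries the formal negative charge and sits between a carbonyl group and N6. N6 carries the formal positive charge, holds the methylene end C1 by a double bond, and is also bonded to a ring carbon bearing two methyl groups. On the imine, C9 bears a methyl group and a hydrogen, and N5 bears a methyl group. The step drawn here, read from left to right, is a 1,3-dipolar cycloaddition of an azomethine imine to an imine. Partner A is `[CH2:1]=[N+:6]1[N-:4]C(=O)CC1(C)C`, which bears C1, N4 and N6, and partner B is `C/[CH:9]=[N:5]/C`, which bears N5 and C9.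

Now the bookkeeping. Two bonds form, C1-N5 and N4-C9, and a new ring closes through N4, N6, C1, N5 and C9. C1-N6 drops to a single bond, and N5-C9 drops to a single bond. The formal charges on N4 and N6 are gone on the right-hand side. That leaves us several open questions. How long are the new bonds at the saddle point? Does the path pass through one stage or two? Which partner gives electrons, and what does the bending of each partner cost?

We start with the geometry. This transition state is endo, the methyl group on C9 pointing to the side of N6. The optimised structure has lengths of 1.90 Å for C1-N5 and 2.18 Å for N4-C9 at the transition state. For comparison, we write beside them C1-N5 at 1.46 Å at the product end of the path and N4-C9 at 1.46 Å.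

Bond orders are Wiberg bond orders in the IAO basis and charges are IAO charges, at B3LYP-D3(BJ)/def2-SVP. How far has each new bond come at the saddle point? The bond order of C1-N5 at the transition state, 0.51, is larger than that of N4-C9, 0.34. C1-N5 has covered 51% of the way to its product bond order at the transition state, and N4-C9 has covered 35% of the way to its product bond order. For the two bonds drawn double on the left, the calculation has a C1-N6 bond order of 1.34 and an N5-C9 bond order of 1.46. Where does that place us between the two ends? On average the two forming bonds stand at 43% of their change in bond order, and this is a central transition state. And the shape of the path? The path runs in one stage.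

How high is the climb to this point? Unless the sentence names something else, read every energy as electronic energy with zero-point energy at ωB97M-V/def2-TZVP on geometries from B3LYP-D3(BJ)/def2-SVP in the gas phase and every barrier as measured from the separated molecules. The calculation gives a 17.0 kcal/mol barrier at ωB97M-V/def2-TZVP//B3LYP-D3(BJ)/def2-SVP in the gas phase, in electronic energy with zero-point energy, above the separated molecules.

Which way do the electrons go on that climb? We compare the frontier orbitals of the two partners: the gap from the HOMO of partner B to the LUMO of partner A at B3LYP-D3(BJ)/def2-SVP, 5.2 eV, is smaller than the gap from the HOMO of partner A to the LUMO of partner B at B3LYP-D3(BJ)/def2-SVP, 6.2 eV. The charges on the two molecules speak to the same question: partner B has given up 0.05 e of charge at the transition state, and partner A has taken up 0.05 e of charge at the transition state.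

What does it cost to bend each partner into its saddle-point shape? The electronic distortion energy of partner A at B3LYP-D3(BJ)/def2-SVP in the gas phase, 18.8 kcal/mol, is larger than that of partner B, 10.8 kcal/mol. And what do the two bent partners get back from each other? The 18.8 kcal/mol of electronic energy to distort partner A, the 10.8 kcal/mol of electronic energy to distort partner B and the electronic interaction energy of -18.4 kcal/mol between them add up to the barrier of 11.2 kcal/mol in electronic energy above the separated molecules at B3LYP-D3(BJ)/def2-SVP in the gas phase.

Where, finally, does the step end once the ring has closed? The calculation arrives at a reaction energy of -28.2 kcal/mol at ωB97M-V/def2-TZVP//B3LYP-D3(BJ)/def2-SVP in the gas phase, in electronic energy with zero-point energy, between the separate, relaxed molecules of the two sides.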